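On seeing the two structures, the forecaster thought of a three-atom unit closing onto a two-atom unit. What can be read off the drawing alone? In `Fc1c(F)c(F)c([N:4]=[N+:2]=[N-:7])c(F)c1F.NC(=O)[CH:5]=[CH2:8]>>NC(=O)[C@@H:5]1[N:7]=[N:2][N:4](c2c(F)c(F)c(F)c(F)c2F)[CH2:8]1` the chain N4, N2, N7 hangs by N4 on a ring that carries five fluorine atoms. The alkene C5, C8 carries the amide group on C5, and C8 is a plain methylene end. N4-C8 forms and N7-C5 forms, so a five-membered ring of three nitrogen atoms and two carbon atoms is closed in the product. To fix the names, partner A is `[N-:7]=[N+:2]=[N:4]c1c(F)c(F)c(F)c(F)c1F`, which bears N2, N4 and N7, and partner B is `[CH2:8]=[CH:5]C(N)=O`, which bears C5 and C8.

How did the forecast go from there to bond lengths? The forecaster reasoned that the fluorinated ring pulls electron density out of the azide, and, mistakenly, that N4 should be its poorest site, though this substituted nitrogen is in fact the azide's nucleophilic end. It reasoned that the amide group draws on the alkene and, again mistakenly, that this should leave the greater share of occupied pi density on C8, which is in fact the alkene's electron-poor, electrophilic end. The forecaster concluded that the contact of N4 with C8 should be the more advanced one at the saddle point. On the same reasoning the forecaster judged C5 the less willing carbon, so the contact of N7 with C5 was expected to remain clearly longer.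

And the barrier? The forecaster argued that both partners are poor in electrons, so that no strongly nucleophilic or electrophilic channel would be open. It reasoned that the reaction would rest on a compromise between the two orbital interactions, and that the barrier should stay at the ordinary level for additions of this kind. The forecaster assumed only moderate bending of the azide, and it expected a transition state lying midway along the path.

What has to be known before anything else is the geometry of the saddle point. The reacting atoms there form a ring of five atoms, with the amide carbonyl group s-cis to the reacting double bond beside it, and the vibrational analysis shows a single imaginary frequency of 360i cm-1. Where does the nitrogen that bears the fluorinated ring stand relative to the methylene end? The optimised structure has N4-C8 measuring 2.09 Å at the transition state. The forecast of 2.05 Å for N4-C8 came out 0.04 Å too short, which counts as a hit. What of the other contact, at the carbon with the amide group? There the calculation finds N7-C5 measuring 2.19 Å. On this second distance, the forecast of 2.35 Å for N7-C5 came out 0.16 Å too long.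

A length says nothing yet on what the climb costs, and a cost needs a convention. Throughout, barriers are counted from the separated molecules; unless something else is named they are given in electronic energy, in the gas phase, at ωB97M-V/def2-TZVP//B3LYP-D3(BJ)/def2-SVP. What is paid for bending each molecule, and what comes back? In the decomposition, the 19.9 kcal/mol of electronic energy to distort partner A, the 5.6 kcal/mol of electronic energy to distort partner B and the electronic interaction energy of -17.1 kcal/mol between them add up to the barrier of 8.4 kcal/mol in electronic energy above the separated molecules at B3LYP-D3(BJ)/def2-SVP in the gas phase. Which of the two orbital pairings has the narrower gap? By the frontier energies, the gap from the HOMO of partner B to the LUMO of partner A at B3LYP-D3(BJ)/def2-SVP, 5.2 eV, is smaller than the gap from the HOMO of partner A to the LUMO of partner B at B3LYP-D3(BJ)/def2-SVP, 5.9 eV. How much charge passes between the molecules? That needs a word on how charge and bonding are counted; the bond orders are of Wiberg's kind, in the IAO basis and the charges are IAO charges, at B3LYP-D3(BJ)/def2-SVP. At the saddle point partner A has taken up 0.05 e of charge at the transition state. With the better energy on the same geometry, the step shows a barrier in electronic energy above the separated molecules at ωB97M-V/def2-TZVP//B3LYP-D3(BJ)/def2-SVP in the gas phase that comes to 14.3 kcal/mol. For this height, the blind forecast of 19.5 kcal/mol for the barrier in electronic energy above the separated molecules at ωB97M-V/def2-TZVP//B3LYP-D3(BJ)/def2-SVP in the gas phase came out 5.2 kcal/mol too high. Beyond the saddle point lies the triazoline `NC(=O)[C@H]1CN(c2c(F)c(F)c(F)c(F)c2F)N=N1`, and the step has a reaction energy in electronic energy between the separate, relaxed molecules of the two sides at ωB97M-V/def2-TZVP//B3LYP-D3(BJ)/def2-SVP in the gas phase that comes to -32.0 kcal/mol.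

One question is left: how far has the bonding come at the top? By the bond orders N4-C8 stands at 36% of its change in bond order at the transition state, and N7-C5 stands at 33% of its change in bond order. For the pair, on average the two forming bonds stand at 35% of their change in bond order. As to where that puts the saddle point on the path, the blind forecast that the transition state would be central does not hold: the transition state is early.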